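The problem as it is set: take the step `C/N=[C:1](\O)[CH2:5]/[NH+:8]=[C-:7]\C>>C/N=[C:1](\O)[C:7]1(C)[NH:8][CH2:5]1`, in which an open chain with a formal negative charge on C7 and a formal positive charge on N8 gives a three-membered ring. How high is the barrier, and how long are C5-C1, C7-C5 and C7-C1 at the transition state? The convention for the answer is this: unless something else is named, an energy here is an electronic energy at B3LYP-D3/TZVP in the gas phase, and a barrier is counted from the reactant as the data set optimised it on its own. The saddle point and the energies, at B3LYP-D3/TZVP, come from the RGD1 data set, which assigned the saddle point to this reaction with a trained classifier and reports no path followed from it at a DFT level; ours, on the data set's geometries, are the bond orders and charges, at B3LYP-D3(BJ)/def2-SVP. The data set lists this step in the opposite direction: the side told here as the reactant is the one that it lists as the product, and the barrier told here is counted from the data set's own energies of the saddle point and of that side.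

The solution begins with the drawn structures. In the reactant `C/N=[C:1](\O)[CH2:5]/[NH+:8]=[C-:7]\C` the methylene carbon C5 is bonded to N8 on one side and to C1 on the other. C1 carries a hydroxyl group and a double bond to a methyl-bearing nitrogen. C7 carries a methyl group and is bonded to N8. In the product `C/N=[C:1](\O)[C:7]1(C)[NH:8][CH2:5]1` the atoms C7, N8 and C5 make up a three-membered ring, and C1 with its two groups now stands on C7. Three bonds have to be dealt with: C5-C1 breaks, C7-C5 forms, and C7-C1 forms. The reacting atoms C1, C5 and C7 make a ring of three at the transition state.

What would one guess from the structures alone? The forecaster reasoned that the negatively charged C7 should attack C1 while C1 leaves C5. It thought that ring closure alone would be easy, but that coupling it to the shift of a carbon group would demand a bridged array of partial bonds. The forecaster argued that this arrangement would cost considerably more than a plain ring closure, and that losing the conjugation of the charged unit before the new bonds are made would add to the cost. The forecaster expected C5-C1 to be clearly stretched but not severed at the saddle point. It expected C7-C5 to be long there still, and it reasoned that the ring would close only as the migration finishes.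

Now the barrier. The calculation gives a barrier in electronic energy at B3LYP-D3/TZVP in the gas phase (above the reactant as the data set optimised it on its own) that comes to 50.3 kcal/mol. On the height of the climb: the blind forecast of 35.0 kcal/mol for the barrier in electronic energy at B3LYP-D3/TZVP in the gas phase (above the reactant as the data set optimised it on its own) lies 15.3 kcal/mol under the calculated value. For the balance between the two sides the calculation gives a -23.1 kcal/mol reaction energy in electronic energy at B3LYP-D3/TZVP in the gas phase (between the molecules of the two sides, each as the data set optimised it on its own). For the way back the calculation gives a 73.4 kcal/mol reverse barrier in electronic energy at B3LYP-D3/TZVP in the gas phase (above the product as the data set optimised it on its own).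

Next the geometry of the three-atom ring. For the saddle point the calculation gives 1.62 Å for C5-C1 and 1.95 Å for C7-C5 and 1.88 Å for C7-C1 at the transition state. On the bond from C1 to its old partner: the forecast of 2.05 Å for C5-C1 is 0.43 Å longer than the calculated value. On the ring-closing bond: the forecast of 1.95 Å for C7-C5 is exactly the calculated value and counts as a hit. Between the two new bonds to C7, C7-C1 at the transition state, 1.88 Å, is shorter than C7-C5, 1.95 Å.

How far has each bond changed at that one picture? A word on terms is needed here: by bond order is meant the Wiberg bond order in the IAO basis, by charge the IAO charge, at B3LYP-D3(BJ)/def2-SVP on the data set's geometries. The calculation finds C5-C1 with a bond order of 0.78 at the transition state, C7-C5 with a bond order of 0.23 and C7-C1 with a bond order of 0.47. As shares of the whole change, C7-C1 has made 47% of its change in bond order, whereas C5-C1 has made 20% of its change in bond order. For the ring-closing bond, C7-C5 has made 19% of its change in bond order. On the migrating group's two bonds: at the transition state, C7-C1 is further along than C5-C1. On average, the three forming and breaking bonds have made 29% of their change in bond order on average at the transition state, and the transition state is early. The bond between C7 and N8 is drawn double in the reactant and single in the product, and the calculation finds C7-N8 with a bond order of 1.04 at the transition state. The charges at the three corners come out as a charge of 0.00 e on C7, a charge of -0.12 e on C5 and a charge of 0.30 e on C1.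

The answer: a barrier of 50.3 kcal/mol in electronic energy at B3LYP-D3/TZVP in the gas phase (above the reactant as the data set optimised it on its own); C5-C1 at 1.62 Å and C7-C5 at 1.95 Å and C7-C1 at 1.88 Å at the transition state.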